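What sits on the reacting atoms? The step as drawn is `C1C[N+:5]([O-:7])=[CH:8]C1.c1cncc(C[C:2]#[CH:4])c1>>c1cncc(C[C:2]2=[CH:4][C@H:8]3CCC[N:5]3[O:7]2)c1`. In `C1C[N+:5]([O-:7])=[CH:8]C1`, O7 carries the negative formal charge and N5 the positive one. N5 is double-bonded to C8, and both atoms belong to a ring of five atoms whose other three members are methylene groups. C8 bears one hydrogen. In `c1cncc(C[C:2]#[CH:4])c1`, C4 is the terminal carbon of the triple bond and bears a hydrogen, while C2 bears a methylene group that leads on to a pyridine ring.

The step drawn here, read from left to right, is a 1,3-dipolar cycloaddition of a nitrone to an alkyne.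

What has to change? C8-C4 and O7-C2 are the two new bonds. C8-N5 drops to a single bond, and C4-C2 is drawn as a double bond in the product. At the saddle point the reacting atoms form a ring of five atoms. That saddle point and the minima on both sides were optimised at B3LYP-D3(BJ)/def2-SVP, and each other level named below is a single point on those geometries.

Two questions stay open. How high is the barrier, and what is the energy balance of the whole step? And how far do these numbers differ from level to level?

The setting, unless another is named: electronic energy, B3LYP-D3(BJ)/def2-SVP, the gas phase, with a barrier measured from the separated molecules.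

The climb to the saddle point comes out as a barrier of 3.9 kcal/mol at B3LYP-D3(BJ)/def2-SVP in the gas phase, in electronic energy, above the separated molecules. For the whole step the calculation finds a reaction energy of -52.5 kcal/mol at B3LYP-D3(BJ)/def2-SVP in the gas phase, in electronic energy, between the separate, relaxed molecules of the two sides.

A sceptic asks next what one other level makes of the same structures. Take M06-2X/6-31G(d). The step now has a barrier of 5.9 kcal/mol at M06-2X/6-31G(d)//B3LYP-D3(BJ)/def2-SVP in the gas phase, in electronic energy, above the separated molecules. Its balance is a reaction energy of -58.4 kcal/mol at M06-2X/6-31G(d)//B3LYP-D3(BJ)/def2-SVP in the gas phase, in electronic energy, between the separate, relaxed molecules of the two sides. In electronic energy in the gas phase, the change from B3LYP-D3(BJ)/def2-SVP to M06-2X/6-31G(d)//B3LYP-D3(BJ)/def2-SVP raises the barrier, counted from the separated molecules, by 2.0 kcal/mol.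

Is that shift particular to one level? The question goes next to PBE0-D3(BJ)/def2-TZVP. Here the step has a barrier of 7.5 kcal/mol at PBE0-D3(BJ)/def2-TZVP//B3LYP-D3(BJ)/def2-SVP in the gas phase, in electronic energy, above the separated molecules. Its balance comes to a reaction energy of -53.0 kcal/mol at PBE0-D3(BJ)/def2-TZVP//B3LYP-D3(BJ)/def2-SVP in the gas phase, in electronic energy, between the separate, relaxed molecules of the two sides. In electronic energy in the gas phase, the change from B3LYP-D3(BJ)/def2-SVP to PBE0-D3(BJ)/def2-TZVP//B3LYP-D3(BJ)/def2-SVP raises the barrier, counted from the separated molecules, by 3.6 kcal/mol.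

One level remains to be checked, ωB97X-D/def2-TZVP. The step there has a barrier of 11.8 kcal/mol at ωB97X-D/def2-TZVP//B3LYP-D3(BJ)/def2-SVP in the gas phase, in electronic energy, above the separated molecules. Its balance stands at a reaction energy of -49.7 kcal/mol at ωB97X-D/def2-TZVP//B3LYP-D3(BJ)/def2-SVP in the gas phase, in electronic energy, between the separate, relaxed molecules of the two sides. In electronic energy in the gas phase, the change from B3LYP-D3(BJ)/def2-SVP to ωB97X-D/def2-TZVP//B3LYP-D3(BJ)/def2-SVP raises the barrier, counted from the separated molecules, by 7.9 kcal/mol.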